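Start with the groups you can read off `C/[CH:6]=[CH:5]/[C+](F)[CH:9]=[CH2:2]>>C[C@H:6]1[CH2:2][CH+:9]C(F)=[CH:5]1`: a methyl group on C6, a fluorine on the unlabelled carbon between C5 and C9, and a methylene end at C2. As drawn, from left to right, this step is a 4 pi electrocyclic ring closure of a pentadienyl cation.

What is the reactant, `[CH2:2]=[CH:9][C+](F)/[CH:5]=[CH:6]/C`, as drawn? It is an open chain of five carbons with a methyl group at one end, which makes six carbons in all. Walk along it from the methyl group. C6 carries that methyl group and one hydrogen, and it is double-bonded to C5, which carries one hydrogen. C5 is joined to the central carbon, which bears the fluorine and the formal positive charge. On the other side of that carbon stands C9, with one hydrogen, double-bonded to C2, the methylene end. So the chain has two carbon-carbon double bonds, one on each side of the cationic carbon.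

Which atoms have to meet? The two ends of the chain, C2 and C6. C2-C6 forms, and no bond breaks. C2-C9 drops to a single bond, and C5-C6 drops to a single bond.

What does the product, `C[C@@H:6]1[CH:5]=C(F)[CH+:9][CH2:2]1`, hold that is new? A ring of five carbons, closed by C2-C6. C6 now bears the methyl group and one hydrogen and is a stereocentre as drawn. C2 is a ring methylene. The remaining double bond lies between C5 and the fluorine-bearing carbon, and the formal positive charge stands on C9, next to that carbon.

On geometries from B3LYP-D3(BJ)/def2-SVP throughout: electronic energies in the gas phase, with barriers from the reactant at its lowest located minimum. From M06-2X/def2-TZVP to ωB97M-V/def2-TZVP this step's barrier goes from 19.8 kcal/mol to 18.7 kcal/mol: by -1.1 kcal/mol. The 188 steps of its class computed alike show -1.2 kcal/mol in the median for that change, eight of ten between -1.7 kcal/mol and -0.8 kcal/mol: this step lies inside that span. In eight of ten or more of these steps the class's median, added to the barrier at M06-2X/def2-TZVP, gave the barrier at ωB97M-V/def2-TZVP to within 0.5 kcal/mol: on a next step of the class computed alike allow for that much. For this step the sum is 18.6 kcal/mol and the barrier at ωB97M-V/def2-TZVP 18.7 kcal/mol: 0.1 kcal/mol apart, within the allowance; with nothing added the two barriers lie 1.1 kcal/mol apart; this step is itself among the 188 steps counted.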